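`CC(C)/[CH:1]=[S+:8]/[O-:7].C/[CH:9]=[CH:6]\c1ccoc1`

Study notes, structures first. C1 carries an isopropyl group and a hydrogen, and it is double-bonded to S8, which holds O7. The formal charges as drawn are plus on S8 and minus on O7. On the other partner, C6 carries a furyl ring and C9 carries a methyl group, and the two are joined by a cis double bond, C6-C9. Written out, the reaction is `CC(C)/[CH:1]=[S+:8]/[O-:7].C/[CH:9]=[CH:6]\c1ccoc1>>CC(C)[C@@H:1]1[S:8][O:7][C@H:9](C)[C@@H:6]1c1ccoc1`.

The step drawn here, read from left to right, is a 1,3-dipolar cycloaddition of a sulfine (a thiocarbonyl oxide) to an alkene.

Reading across to the product, C1-C6 and O7-C9 form. C1-S8 drops to a single bond, and C6-C9 drops to a single bond. The new ring has five atoms: C1, S8, O7, C9 and C6. The furyl ring stays on C6, the methyl group on C9 and the isopropyl group on C1. The transition state is endo, with methyl as the reference group.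

How high should the climb be? The forecaster reasoned that both carbons of the cis alkene carry a substituent, which would push the barrier up from the values of a terminal alkene. It thought the isopropyl group on C1 would add some further cost.

Then the energy of the whole step. The forecaster reasoned that two new single bonds in place of two pi bonds should release energy. It argued that the weak sulfur-oxygen single bond, the cost of the new ring and the lost conjugation between alkene and furyl ring would eat into that gain.

Time for the calculation. Energies are given in electronic energy at ωB97M-V/def2-TZVP//B3LYP-D3(BJ)/def2-SVP in the gas phase, unless something else is named, and a barrier is counted from the separated molecules. For the climb to the saddle point, the calculation arrives at a 17.9 kcal/mol barrier in electronic energy above the separated molecules at ωB97M-V/def2-TZVP//B3LYP-D3(BJ)/def2-SVP in the gas phase. The blind forecast of 17.0 kcal/mol for the barrier in electronic energy above the separated molecules at ωB97M-V/def2-TZVP//B3LYP-D3(BJ)/def2-SVP in the gas phase was 0.9 kcal/mol too low, which counts as a hit.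

The same structures can be rescored at other levels. Keeping the structures of the saddle point and of the minima on both sides as B3LYP-D3(BJ)/def2-SVP gave them, the barrier in electronic energy above the separated molecules in the gas phase is 6.7 kcal/mol at B3LYP-D3(BJ)/def2-SVP, 20.0 kcal/mol at B3LYP/6-31G(d), 17.8 kcal/mol at M06-2X/def2-TZVP, 11.8 kcal/mol at ωB97X-D/def2-SVP and 17.9 kcal/mol at ωB97M-V/def2-TZVP. As for the shifts, in electronic energy in the gas phase, the change from B3LYP-D3(BJ)/def2-SVP to B3LYP/6-31G(d)//B3LYP-D3(BJ)/def2-SVP raises the barrier, counted from the separated molecules, by 13.4 kcal/mol. Likewise, in electronic energy in the gas phase, the change from B3LYP-D3(BJ)/def2-SVP to M06-2X/def2-TZVP//B3LYP-D3(BJ)/def2-SVP raises the barrier, counted from the separated molecules, by 11.1 kcal/mol. And in electronic energy in the gas phase, the change from B3LYP-D3(BJ)/def2-SVP to ωB97X-D/def2-SVP//B3LYP-D3(BJ)/def2-SVP raises the barrier, counted from the separated molecules, by 5.1 kcal/mol.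

Solvent comes last, with two continuum models for each of two solvents. Starting with the first solvent, going from the gas phase to a conductor-like polarizable continuum model of acetonitrile at B3LYP-D3(BJ)/def2-SVP, in electronic energy, raises the barrier, counted from the separated molecules, by 2.8 kcal/mol, and going from the gas phase to the SMD (solvation model based on density) continuum model of acetonitrile at B3LYP-D3(BJ)/def2-SVP, in electronic energy, raises the barrier, counted from the separated molecules, by 3.0 kcal/mol. For the second solvent, going from the gas phase to a conductor-like polarizable continuum model of toluene at B3LYP-D3(BJ)/def2-SVP, in electronic energy, raises the barrier, counted from the separated molecules, by 1.5 kcal/mol, and going from the gas phase to the SMD (solvation model based on density) continuum model of toluene at B3LYP-D3(BJ)/def2-SVP, in electronic energy, raises the barrier, counted from the separated molecules, by 2.5 kcal/mol.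

Now to where the step leads. The step closes on a reaction energy in electronic energy between the minima at the two ends of the path at ωB97M-V/def2-TZVP//B3LYP-D3(BJ)/def2-SVP in the gas phase that comes to -26.9 kcal/mol. The step also shows a reaction energy in electronic energy between the minima at the two ends of the path at B3LYP-D3(BJ)/def2-SVP in the gas phase that comes to -30.9 kcal/mol. The calculation also has a reaction energy in electronic energy between the separate, relaxed molecules of the two sides at ωB97M-V/def2-TZVP//B3LYP-D3(BJ)/def2-SVP in the gas phase that comes to -37.8 kcal/mol. The blind forecast of -23.0 kcal/mol for the reaction energy in electronic energy between the separate, relaxed molecules of the two sides at ωB97M-V/def2-TZVP//B3LYP-D3(BJ)/def2-SVP in the gas phase was 14.8 kcal/mol too high.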